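What sits on the reacting atoms? In `N[O:4][CH3:3]` the oxygen O4 carries the methyl carbon C3 on one side and an amino group on the other. In `C[CH:2]=[O:7]` the carbon C2 bears a methyl group and one hydrogen, and it is doubly bonded to O7.

Which bonds change between the two sides? The product `C[CH:2]([O:7][CH3:3])[O:4]N` has C2 joined to two oxygens. O4-C2 forms and C3-O7 forms. C3-O4 breaks. C2-O7 drops to a single bond. The four reacting atoms C2, O7, C3 and O4 make a ring of four at the saddle point.

Where is the fork? Both channels change the very same bonds. Channel 2 writes its product as `[CH3:3][O:7][CH:2](C)[O:4]N`, with the arrangement at C2 left open. Channel 1 writes `[CH3:3][O:7][C@@H:2](C)[O:4]N`, with one arrangement at C2 spelled out. There is no real fork: the two channels are one and the same reaction, which gives both enantiomers, and any gap between their numbers comes only from the shapes of the structures computed, not from the hand or stereo mark drawn.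

What would one expect from the structures alone? The forecaster reasoned that both channels describe one and the same chemistry. It reasoned that neither reactant has a handedness of its own, so the two ways of closing on C2 should give mirror-image transition states of equal energy. The forecaster thought that the channel with the unwritten centre would simply be one of these two. Any remaining gap was expected to come only from slightly different arrangements of the amino group or of the methyl group on C2.

How are bond changes counted at the saddle point? For everything said below on that, the bond orders are of Wiberg's kind, in the IAO basis and the charges are IAO charges, at B3LYP-D3(BJ)/def2-SVP on the data set's geometries.

How far have the bonds come in channel 2? The calculation finds that O4-C2 is further along than C3-O7 at the transition state of channel 2.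

And in channel 1? There the calculation finds that at the transition state of channel 1, C3-O7 is less advanced than O4-C2. For the bond that breaks set against the methyl-oxygen bond that forms, C3-O4 is further along than C3-O7 at the transition state of channel 1.

Where between the two sides does each saddle point stand? By the calculation, the transition state is central in both channels.

What else do the two saddle points share? By the calculation, the two channels are about the same in the mean share of their change in bond order that the three forming and breaking bonds have made, the charge on C2, the charge on O7, the charge on C3, the charge on O4 and the synchronicity, all at the transition state.

On what footing do the energies stand? For all of them, the level is B3LYP-D3/TZVP in the gas phase and the energies are given in electronic energy, unless something else is named; a barrier is counted from the separate reactants, each as the data set optimised it on its own. The energies are the RGD1 data set's own, at B3LYP-D3/TZVP; the set assigned each saddle point to its reaction with a trained classifier and reports no path followed from any of them at a DFT level; bond orders and charges are ours, at B3LYP-D3(BJ)/def2-SVP on the data set's geometries.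

What does the reaction give back in channel 2? The calculation gives a reaction energy of -11.1 kcal/mol in electronic energy at B3LYP-D3/TZVP in the gas phase (between the molecules of the two sides, each as the data set optimised it on its own) on channel 2.

And in channel 1? The calculation gives a reaction energy of -11.1 kcal/mol in electronic energy at B3LYP-D3/TZVP in the gas phase (between the molecules of the two sides, each as the data set optimised it on its own) on channel 1.

How do these two stand side by side? By the calculation, the reaction energy in electronic energy at B3LYP-D3/TZVP in the gas phase (between the molecules of the two sides, each as the data set optimised it on its own) on channel 1, -11.1 kcal/mol, and that on channel 2, -11.1 kcal/mol, are about the same.

How high are the two barriers? On the barriers: the blind forecast that the two barriers would come out about the same holds: the barrier in electronic energy at B3LYP-D3/TZVP in the gas phase (above the separate reactants, each as the data set optimised it on its own) on channel 1, 58.3 kcal/mol, and that on channel 2, 57.8 kcal/mol, are about the same.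

What can be said of the outcome? The calculation finds that the barrier in electronic energy at B3LYP-D3/TZVP in the gas phase (above the separate reactants, each as the data set optimised it on its own) of channel 2 and that of channel 1 lie 0.5 kcal/mol apart, which counts as about the same. No winner is named among these channels: the data set holds further channels from this reactant that are not told here.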